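What could the forecaster see? It had the drawn structures, the bonds that change, the level and the medium. It had no number of the calculation: no energy, no length, no bond order. The step as drawn runs `C=C[N:7]=[N+:4]=[N-:1].CC(C)(C)O[C:6](C)=[CH2:8]>>C=C[N:7]1[N:4]=[N:1][CH2:8][C@:6]1(C)OC(C)(C)C`. The step drawn here, read from left to right, is a 1,3-dipolar cycloaddition of an azide to an alkene. Partner A is `C=C[N:7]=[N+:4]=[N-:1]`, which bears N1, N4 and N7, and partner B is `[CH2:8]=[C:6](C)OC(C)(C)C`, which bears C6 and C8.

What can be read off with no calculation at all? Two bonds must form, N7-C6 and N1-C8. The product holds a five-membered ring. C6 bears a methyl group and a tert-butoxy group, C8 is a methylene end, and N7 carries the vinyl group. The drawing leaves three things open: how high the step is, how far apart the atoms stand at the saddle point, and where on the path that point lies.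

The forecaster reasoned that the oxygen would polarize the double bond of partner B, with C8 as the nucleophilic end and C6 as the carbon best able to carry positive charge. It reasoned that partner A would be polarized the opposite way, with N1 as the electrophilic terminus and N7 as the nucleophilic one. From this pairing of ends, N1-C8 was expected to be the shorter of the two forming bonds at the transition state. It expected N7-C6 to stay longer because the methyl and tert-butoxy groups on C6 should delay that closure. The forecaster argued that the linear azide would have to bend toward the shape of the ring, and it expected a barrier from that distortion. It pictured both forming bonds still long and C6 not yet pyramidal at the saddle point. The forecaster concluded that the transition state would be central, neither early nor late.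

How high, then, is the step? A barrier needs a zero and a level before it means anything. The setting, unless another is named: electronic energy, ωB97M-V/def2-TZVP//B3LYP-D3(BJ)/def2-SVP, the gas phase, with a barrier measured from the complex of the two partners. In the calculation the climb comes to a 23.8 kcal/mol barrier at ωB97M-V/def2-TZVP//B3LYP-D3(BJ)/def2-SVP in the gas phase, in electronic energy, above the complex of the two partners. The blind forecast of 22.0 kcal/mol for the barrier in electronic energy above the complex of the two partners at ωB97M-V/def2-TZVP//B3LYP-D3(BJ)/def2-SVP in the gas phase turned out 1.8 kcal/mol too low, which counts as a hit.

What does the whole path amount to in energy? It ends with a reaction energy of -25.5 kcal/mol at ωB97M-V/def2-TZVP//B3LYP-D3(BJ)/def2-SVP in the gas phase, in electronic energy, between the minima at the two ends of the path. How many stages does it take? The path has a single stage.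

Now the saddle point itself. What has to be known here is the distance across each forming bond. The computed structure has an N7-C6 distance of 2.32 Å at the transition state. The forecast of 2.40 Å for N7-C6 turned out 0.08 Å too long, which counts as a hit. Across the other forming bond it has an N1-C8 distance of 2.05 Å. The forecast of 2.15 Å for N1-C8 turned out 0.10 Å too long, which counts as a hit. What is the yardstick for these distances? The product has an N7-C6 distance of 1.48 Å at the product end of the path and an N1-C8 distance of 1.47 Å.

What do the frontier orbitals of the two partners look like? Partner A has the HOMO of partner A at -6.6 eV at B3LYP-D3(BJ)/def2-SVP and the LUMO of partner A at -1.1 eV at B3LYP-D3(BJ)/def2-SVP. Partner B has the HOMO of partner B at -6.0 eV at B3LYP-D3(BJ)/def2-SVP and the LUMO of partner B at 1.0 eV at B3LYP-D3(BJ)/def2-SVP. Which pairing lies closer? The gap from the HOMO of partner B to the LUMO of partner A at B3LYP-D3(BJ)/def2-SVP, 4.9 eV, is smaller than the gap from the HOMO of partner A to the LUMO of partner B at B3LYP-D3(BJ)/def2-SVP, 7.6 eV.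

Has charge moved between the partners by the saddle point? Charges are IAO charges and bond orders are Wiberg bond orders in the IAO basis, at B3LYP-D3(BJ)/def2-SVP. Partner B has given up 0.21 e of charge at the transition state.

Two lengths say where the atoms stand, and they leave open how much bond exists there. What happens inside each partner? At the saddle point the calculation finds a bond order of 1.36 for N7-N4 at the transition state, a bond order of 2.04 for N4-N1 and a bond order of 1.42 for C6-C8. And the new bonds? The optimised structure carries a bond order of 0.21 for N7-C6 and a bond order of 0.43 for N1-C8. N7-C6 has covered 23% of the way to its product bond order, and N1-C8 has covered 43% of the way to its product bond order. The two forming bonds have made 33% of their change in bond order on average. The blind forecast that the transition state would be central does not hold: the transition state is early.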